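`CC(C)[C:7]#[N+:1][O-:9].C[C:6]#[C:8]Br>>CC(C)[c:7]1[n:1][o:9][c:8](Br)[c:6]1C`

`CC(C)[C:7]#[N+:1][O-:9].CS[C:8]#[C:6]C>>CS[c:8]1[o:9][n:1][c:7](C(C)C)[c:6]1C`

One class holds both reactions shown: taken from left to right as drawn, either one is a 1,3-dipolar cycloaddition of a nitrile oxide to an alkyne.

Same in both members: the nitrile oxide on the left-hand side, with an isopropyl group on C7, a triple bond C7-N1, a positive formal charge on N1 and a negative formal charge on O9. Beside it stands an alkyne, C6 triple-bonded to C8, with a methyl group on C6. The right-hand side is one molecule, built on a five-membered ring of C7, N1, O9, C8 and C6. Two bonds are new there, in the bromo member and the methylthio member alike: C7-C6 forms and O9-C8 forms, and that closes the ring. No connection between two atoms is gone. C7-N1 and C6-C8, triple on the left-hand side, are drawn double in the ring, and the formal charges on N1 and O9 have disappeared. The one changed group is the substituent on C8: a bromine atom in the bromo member, and a methylthio group, bonded through its sulfur, in the methylthio member. It sits directly on an atom whose bonds change: on the left-hand side on the alkyne carbon C8, on the right-hand side on the ring carbon C8, bonded to O9 and C6.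

The four reaction energies are computed at B3LYP-D3(BJ)/def2-SVP for the gas phase; reaction energies are ranked with their signs, the more negative being the lower, and not ranked at 1.0 kcal/mol or less apart; either member's reaction energy is a difference between the separate, relaxed molecules of the two sides: right-hand side less left-hand side; the same structures, optimised at B3LYP-D3(BJ)/def2-SVP, are used for both kinds of energy, and the harmonic frequencies come from that level; in the free energies the temperature is 298.15 K and each molecule is an ideal gas at 1 atm; both reactions join two molecules into one; the entropy lost with the free motion of two molecules enters only the free energy, with a plus sign.

The bromo member's reaction energy in electronic energy amounts to -81.5 kcal/mol, the methylthio member's to -78.6 kcal/mol; the difference comes to 2.9 kcal/mol, and the lower value belongs to the bromo member.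

In free energy, -64.6 kcal/mol is computed as the reaction energy of the bromo member, -60.8 kcal/mol as that of the methylthio member: a difference of 3.8 kcal/mol, and the bromo member lies lower.

The difference, the methylthio member's reaction energy less the bromo member's, is what a formal exchange would cost or give: the methylthio member's reaction forwards together with the bromo member's backwards.

The step from electronic energy to free energy changes the reaction energy of the bromo member by +16.9 kcal/mol and that of the methylthio member by +17.8 kcal/mol; that takes the difference from +2.9 kcal/mol to +3.8 kcal/mol: a change of 0.9 kcal/mol.

For 245 counted pairs from 172 reactions of the class, this change of the kind of energy shifts a reaction energy by 17.8 kcal/mol and the difference within a pair by 0.7 kcal/mol, median sizes; in eight pairs out of ten the difference changes by at most 1.3 kcal/mol; of 156 pairs with a lower member in electronic energy, that member is still the lower in free energy in 143, the other one in none, and the call is too close in 13; the pairs counted for the class include this pair.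

If a further pair from the class is to be judged, the difference in electronic energy serves as the estimate in free energy, to within 1.3 kcal/mol eight times out of ten; the ranking is kept in 143 of 156 ranked pairs; for a single reaction energy the median shift is 17.8 kcal/mol: at least twice a difference's 0.7 kcal/mol; whether the harmonic treatment is right in itself, these counts do not say.

This pair: a change of 0.9 kcal/mol in the difference, within the 1.3 kcal/mol that covers eight pairs in ten; the bromo member stays the lower member, in electronic energy and in free energy.

How often such an estimate holds was counted on some computed cases of the class; for further cases it may hold less often.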